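`COC(=O)CC[S:6]C.C=C[CH2:1][Cl:9]`

What has to be known first is what stands at the reacting atoms. The sulfur S6 carries a methyl group and a two-carbon chain that ends in an ester group, while the methylene carbon C1 carries the chlorine Cl9 and a vinyl group: `COC(=O)CC[S:6]C.C=C[CH2:1][Cl:9]>>C=C[CH2:1][S@+:6](C)CCC(=O)OC.[Cl-:9]`. Reading the two sides against each other, S6-C1 forms and C1-Cl9 breaks. The right-hand side holds a cation with three carbon groups on sulfur, beside a free chloride anion. The step drawn here, read from left to right, is a bimolecular alkylation of a sulfide by an alkyl halide to a sulfonium salt.

What might one have looked for before any calculation? The forecaster reasoned that the ester group was too remote to do more than slightly weaken the sulfur as a nucleophile. From the structures one would expect the vinyl group to ease the passage through conjugation, and the polar medium should help as well. The forecaster judged that forming charge from two neutral molecules would always cost something. For the far end of the step, it reasoned that an implicit medium would only partly stabilise a small anion. It also expected the new carbon-sulfur bond to be weaker than the carbon-chlorine bond lost. The forecaster concluded that the step would end uphill.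

Before any number can mean anything, its terms have to be fixed: energies are given in electronic energy at ωB97M-V/def2-TZVP//B3LYP-D3(BJ)/ma-def2-SVP (with p functions on hydrogen) in a conductor-like polarizable continuum model of acetonitrile, unless something else is named, and a barrier is counted from the separated molecules; the geometries were optimised in that medium too. So how high is the saddle point? The calculation finds a 19.1 kcal/mol barrier in electronic energy above the separated molecules at ωB97M-V/def2-TZVP//B3LYP-D3(BJ)/ma-def2-SVP (with p functions on hydrogen) in a conductor-like polarizable continuum model of acetonitrile. The blind forecast of 22.0 kcal/mol for the barrier in electronic energy above the separated molecules at ωB97M-V/def2-TZVP//B3LYP-D3(BJ)/ma-def2-SVP (with p functions on hydrogen) in a conductor-like polarizable continuum model of acetonitrile came out 2.9 kcal/mol too high.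

Does that answer stay put when the kind of energy changes? Zero-point energy is the vibrational energy that a molecule retains even in its lowest state. With that term included, the answer is a 19.5 kcal/mol barrier in electronic energy with zero-point energy above the separated molecules at ωB97M-V/def2-TZVP//B3LYP-D3(BJ)/ma-def2-SVP (with p functions on hydrogen) in a conductor-like polarizable continuum model of acetonitrile. Enthalpy is the next kind to test, and it yields a 19.6 kcal/mol barrier in enthalpy above the separated molecules at ωB97M-V/def2-TZVP//B3LYP-D3(BJ)/ma-def2-SVP (with p functions on hydrogen) in a conductor-like polarizable continuum model of acetonitrile. What about free energy? With harmonic vibrations, the calculation arrives at a 30.9 kcal/mol barrier in free energy (harmonic, 1 atm) above the separated molecules at ωB97M-V/def2-TZVP//B3LYP-D3(BJ)/ma-def2-SVP (with p functions on hydrogen) in a conductor-like polarizable continuum model of acetonitrile. Does the handling of the low modes matter? Treated after Grimme, they bring a 32.2 kcal/mol barrier in free energy (low modes after Grimme, 1 atm) above the separated molecules at ωB97M-V/def2-TZVP//B3LYP-D3(BJ)/ma-def2-SVP (with p functions on hydrogen) in a conductor-like polarizable continuum model of acetonitrile. The standard state is the last thing to question here. The harmonic treatment then comes to a 29.0 kcal/mol barrier in free energy (harmonic, 1 M) above the separated molecules at ωB97M-V/def2-TZVP//B3LYP-D3(BJ)/ma-def2-SVP (with p functions on hydrogen) in a conductor-like polarizable continuum model of acetonitrile. The treatment after Grimme comes to a 30.3 kcal/mol barrier in free energy (low modes after Grimme, 1 M) above the separated molecules at ωB97M-V/def2-TZVP//B3LYP-D3(BJ)/ma-def2-SVP (with p functions on hydrogen) in a conductor-like polarizable continuum model of acetonitrile.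

A sceptic still has to ask what the choice of method does to the figure. Keeping the structures of the saddle point and of the minima on both sides as B3LYP-D3(BJ)/ma-def2-SVP (with p functions on hydrogen) gave them, the barrier in electronic energy above the separated molecules in a conductor-like polarizable continuum model of acetonitrile is 7.5 kcal/mol at B3LYP-D3(BJ)/ma-def2-SVP (with p functions on hydrogen), 10.8 kcal/mol at B3LYP-D3(BJ)/def2-TZVP, 15.4 kcal/mol at PBE0-D3(BJ)/def2-TZVP, 18.8 kcal/mol at ωB97X-D/def2-TZVP and 19.1 kcal/mol at ωB97M-V/def2-TZVP.

Where, then, does the step lead? The step has a -0.7 kcal/mol reaction energy in electronic energy between the separate, relaxed molecules of the two sides at ωB97M-V/def2-TZVP//B3LYP-D3(BJ)/ma-def2-SVP (with p functions on hydrogen) in a conductor-like polarizable continuum model of acetonitrile. The blind forecast of 5.0 kcal/mol for the reaction energy in electronic energy between the separate, relaxed molecules of the two sides at ωB97M-V/def2-TZVP//B3LYP-D3(BJ)/ma-def2-SVP (with p functions on hydrogen) in a conductor-like polarizable continuum model of acetonitrile came out 5.7 kcal/mol too high. The path has a -5.3 kcal/mol reaction energy in electronic energy between the minima at the two ends of the path at ωB97M-V/def2-TZVP//B3LYP-D3(BJ)/ma-def2-SVP (with p functions on hydrogen) in a conductor-like polarizable continuum model of acetonitrile. The geometry's own method yields a -8.9 kcal/mol reaction energy in electronic energy between the minima at the two ends of the path at B3LYP-D3(BJ)/ma-def2-SVP (with p functions on hydrogen) in a conductor-like polarizable continuum model of acetonitrile.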